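The bonds that form and break are read from this step: `[CuH:4]<-1(<-[P](C)(C)C)(<-[P:1](C)(C)C)<-[CH2:2]=[CH:3]1CNc1nc(nc(C)n1)N1[C@H](C)C=C(N1)C>>[Cu:4](<-[P](C)(C)C)([C@H:3](CNc1nc(C)nc(N2[C@@H](C=C(C)N2)C)n1)[CH3:2])<-[P:1](C)(C)C`. By the drawing, C2-H4 forms, and Cu4-H4 and Cu4-C2 break. What happens here is the shift of a hydride from copper to the end carbon of a bound alkene. The ligands of Cu4 at the start include two trimethylphosphine ligands. Besides these, Cu4 carries the hydrogen H4 and holds the alkene carbons C2 and C3 side-on. The drawing of the end has Cu4 attached to C3 alone, with the former H4 now on C2, which has become a methyl group, while the link between C2 and C3 is a single bond. The substituent on C3 leads through an amine nitrogen to an aromatic ring containing nitrogen atoms; that ring carries a methyl group and a partly unsaturated ring with two nitrogen atoms, and all of this stays unchanged in the drawing. The neural network potential OrbMol v2 provided both geometries and energies; OrbMol v2 aims to copy ωB97M-V/def2-TZVPD, and a small network taught at that level on similar steps corrected energies and geometries alike.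

Which end of the alkene takes the hydrogen? The direction of addition was fixed by the drawing and not found by the calculation, and the direction with Cu4 on C2 is not part of this account. Was another part of the substrate put to the test? No other reactive group of the molecule was tested. Only this step of the cycle was calculated. Which spin state applies to the complex? All three points were computed as singlets.

How does the hydrogen leave the metal? Cu4-H4 passes from 1.60 Å in the starting form to 1.61 Å at the top of the barrier. On the carbon side of the same transfer, C2-H4 goes from 1.67 Å at the top of the barrier to 1.10 Å in the final form. What happens to the contact between the metal and the carbon that receives the hydrogen? In the starting form Cu4-C2 is 2.19 Å, at the top of the barrier 2.11 Å, in the final form 2.95 Å. What becomes of the alkene link? At the top of the barrier C3-C2 reads 1.42 Å; it is 1.36 Å in the starting form and 1.53 Å in the final form. What attaches the metal to the organic group after the shift? In the final form Cu4-C3 stands at 2.02 Å. Does the phosphine labelled P1 stay on the metal? Cu4-P1 moves from 2.25 Å at the top of the barrier to 2.27 Å in the final form.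

What does the step cost, and what does it return? Values are gas-phase electronic energy, counted from the first minimum. The path from the start to the end crosses a barrier of 10.6 kcal/mol. The path began from a single initial conformer. The end lies 14.9 kcal/mol below the start. One feature of these energies concerns the moving atom itself: zero-point energy is missing from the electronic energies, and a hydrogen moves in this step.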